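`C1COC([C@@H:6]([O:9][CH:4]=[CH2:5])[CH:1]=[CH2:8])O1`

The ring of atoms in which the bonds change has six members at the saddle point, running through O9, C4, C5, C8, C1 and C6 in a chair shape, and these atoms carry their labels in the reaction as drawn: `C1COC([C@@H:6]([O:9][CH:4]=[CH2:5])[CH:1]=[CH2:8])O1>>C1COC(/[CH:6]=[CH:1]/[CH2:8][CH2:5][CH:4]=[O:9])O1`. As drawn, from left to right, this step is a Claisen-type [3,3]-sigmatropic rearrangement of an allyl vinyl or allyl aryl ether, sulfide or amine.

The reactant, `[CH2:5]=[CH:4][O:9][C@@H:6]([CH:1]=[CH2:8])C1OCCO1`, is an ether whose oxygen, O9, joins two carbon fragments. On one side stands a vinyl group, in which C4 is double-bonded to the terminal methylene carbon C5. On the other side stands C6, a stereocentre. Besides O9, C6 carries one hydrogen, a second vinyl group made of C1 and the terminal methylene carbon C8, and a dioxolane ring. That ring is five-membered, with two oxygens and two methylene groups, and it is joined to C6 through its acetal carbon, the carbon between the two ring oxygens. Of the six reacting atoms, C6 alone bears a group other than hydrogen. C1 and C4 carry one hydrogen each, C5 and C8 carry two each, and O9 carries none.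

The two terminal carbons, C5 and C8, are the atoms that become joined. C5-C8 forms as a new carbon-carbon single bond, and O9-C6 breaks. These two bonds are the ones made and lost outright, and the other four bonds of the ring change order. C4-O9 rises to a double bond, and C5-C4 drops to a single bond. C6-C1 rises to a double bond, and C1-C8 drops to a single bond.

The product, `[O:9]=[CH:4][CH2:5][CH2:8]/[CH:1]=[CH:6]/C1OCCO1`, is an isomer of the reactant and an aldehyde. C4 carries one hydrogen and O9 as its carbonyl oxygen. From C4 a chain of two methylene groups, C5 and C8, runs to C1, and C1 is double-bonded to C6, with the alkene drawn trans. In the product C6 is an alkene carbon that bears one hydrogen and the dioxolane ring, and the stereocentre of the reactant is gone. The dioxolane ring is drawn the same on both sides of the reaction, and none of its bonds changes.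

At B3LYP-D3(BJ)/def2-SVP in the gas phase: electronic energies, counted from the minimum at the reactant end of the path; a bond's progress is the share made of its change in Wiberg bond order between the path's two ends. 24.8 kcal/mol is the barrier, -18.4 kcal/mol the reaction energy. The saddle point has C5-C8 at 2.40 Å (bond order 0.29) and O9-C6 at 1.94 Å (bond order 0.41). At the saddle point the two forming and breaking bonds have come 42% of their way on the mean; its class, 2,117 steps computed alike, has a median of 44%, with eight of ten from 37% to 54%: this step lies inside that span. These steps split at their median reaction energy, -16.3 kcal/mol: the more downhill half has its saddle points at a median of 41%, the other half at 46%: in this class the bonds have come less far at the saddle points of the more downhill steps; this step is of the more downhill half. Beside two other classes computed alike, from the most downhill on, each with its median reaction energy and the median of how far the bonds have come at its saddle points: a retro-Diels-Alder loss of dinitrogen from the bicyclic adduct of an azine and an alkene, 196 steps: -35.2 kcal/mol, 39%; this step's class, 2,117 steps: -16.3 kcal/mol, 44%; a Nazarov cyclisation, 34 steps: -2.8 kcal/mol, 45%. A next step of this step's class has 10 points to allow for around the class's median: eight of ten or more of its steps keep within that; less far the more downhill that next step is.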